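`CO[C:2](=[CH2:5])[CH2:1][O:4][S@:8](=O)c1ccccc1`

How high is the barrier of this step, and what value does it take in each kind of energy that can be quoted for one saddle point?

At the transition state the reacting atoms C5, C2, C1, O4 and S8 form a ring of five atoms, in the step `CO[C:2](=[CH2:5])[CH2:1][O:4][S@:8](=O)c1ccccc1>>CO[C:2]([CH2:5][S:8](=O)(c1ccccc1)=[O:4])=[CH2:1]`. As drawn, from left to right, this step is a [2,3] rearrangement of an allyl sulfinate to an allyl sulfone. On the left, S8 carries the phenyl ring and two oxygens, and one of these, O4, ties it to C1. C2 bears the methoxy group and is doubly bonded to the methylene end C5. To reach the right side, C5-S8 forms and C1-O4 breaks. C5-C2 drops to a single bond, C2-C1 rises to a double bond, and O4-S8 rises to a double bond. S8 then carries C5, the phenyl ring and two oxygens.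

Two things are open. How high does the saddle point stand above the reactant? And how does that figure move from one kind of energy to the next?

Unless something else is named, barriers are counted from the reactant at its lowest located minimum and given in electronic energy, in the gas phase, at ωB97M-V/def2-TZVP//B3LYP-D3(BJ)/def2-SVP. For the bare saddle point the calculation arrives at a 42.5 kcal/mol barrier in electronic energy above the reactant at its lowest located minimum at ωB97M-V/def2-TZVP//B3LYP-D3(BJ)/def2-SVP in the gas phase. Zero-point energy is the next term, and with it the step shows a 41.2 kcal/mol barrier in electronic energy with zero-point energy above the reactant at its lowest located minimum at ωB97M-V/def2-TZVP//B3LYP-D3(BJ)/def2-SVP in the gas phase. In the calculation, going from electronic energy to electronic energy with zero-point energy at B3LYP-D3(BJ)/def2-SVP in the gas phase lowers the barrier, counted from the reactant at its lowest located minimum, by 1.3 kcal/mol.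

The enthalpy of activation is the difference in enthalpy between the transition state and the reactant. On that scale the step has a 40.8 kcal/mol barrier in enthalpy above the reactant at its lowest located minimum at ωB97M-V/def2-TZVP//B3LYP-D3(BJ)/def2-SVP in the gas phase. Going from electronic energy to enthalpy at B3LYP-D3(BJ)/def2-SVP in the gas phase lowers the barrier, counted from the reactant at its lowest located minimum, by 1.7 kcal/mol.

Free energy comes next, and the step shows a 43.0 kcal/mol barrier in free energy (harmonic, 1 atm) above the reactant at its lowest located minimum at ωB97M-V/def2-TZVP//B3LYP-D3(BJ)/def2-SVP in the gas phase. Going from electronic energy to free energy (harmonic, 1 atm) at B3LYP-D3(BJ)/def2-SVP in the gas phase moves the barrier, counted from the reactant at its lowest located minimum, by 0.5 kcal/mol: the two values count as about the same. What does the treatment of the low modes do? With the low modes after Grimme, the climb comes out as a 42.2 kcal/mol barrier in free energy (low modes after Grimme, 1 atm) above the reactant at its lowest located minimum at ωB97M-V/def2-TZVP//B3LYP-D3(BJ)/def2-SVP in the gas phase. Going from electronic energy to free energy (low modes after Grimme, 1 atm) at B3LYP-D3(BJ)/def2-SVP in the gas phase moves the barrier, counted from the reactant at its lowest located minimum, by 0.3 kcal/mol: the two values count as about the same.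

The standard state is the last setting here. At the other standard state, the harmonic treatment gives a 43.0 kcal/mol barrier in free energy (harmonic, 1 M) above the reactant at its lowest located minimum at ωB97M-V/def2-TZVP//B3LYP-D3(BJ)/def2-SVP in the gas phase, and the treatment after Grimme gives a 42.2 kcal/mol barrier in free energy (low modes after Grimme, 1 M) above the reactant at its lowest located minimum at ωB97M-V/def2-TZVP//B3LYP-D3(BJ)/def2-SVP in the gas phase. For the harmonic case, going from electronic energy to free energy (harmonic, 1 M) at B3LYP-D3(BJ)/def2-SVP in the gas phase moves the barrier, counted from the reactant at its lowest located minimum, by 0.5 kcal/mol: the two values count as about the same. For the low modes after Grimme, going from electronic energy to free energy (low modes after Grimme, 1 M) at B3LYP-D3(BJ)/def2-SVP in the gas phase moves the barrier, counted from the reactant at its lowest located minimum, by 0.3 kcal/mol: the two values count as about the same.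

Where does the step lead? The step has a reaction energy that comes to -1.8 kcal/mol in electronic energy between the minima at the two ends of the path at B3LYP-D3(BJ)/def2-SVP in the gas phase. The step has a reaction energy that comes to -16.6 kcal/mol in electronic energy between the minima at the two ends of the path at ωB97M-V/def2-TZVP//B3LYP-D3(BJ)/def2-SVP in the gas phase.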